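How high is the barrier for this step? Start with the drawing: `O=c1oc(OCCC2CCCC2)[c:3]([Br:2])c2ccccc12.[Cu:4]<-1([N:1]2C(CCC2)=O)<-[n]2c(-c3[n]1ccc(C(C)(C)C)c3)cc(cc2)C(C)(C)C>>[Cu:4]<-1([c:3]2c3c(c(=O)oc2OCCC2CCCC2)cccc3)([N:1]2CCCC2=O)(<-[n]2c(-c3cc(cc[n]31)C(C)(C)C)cc(C(C)(C)C)cc2)[Br:2]`. As drawn, the step is an oxidative addition of an aryl halide to a neutral copper complex. By the drawing, Cu4-C3 and Cu4-Br2 form while C3-Br2 breaks. Behind the coordinates and energies stands a neural network potential, OrbMol v2.

Read the metal first. The ligands on Cu4 at the start include di-tert-butylbipyridine and a deprotonated pyrrolidinone. N1 is the ring nitrogen that ties the lactam to Cu4, and it stays there through the step. Now the partner: Br2 sits on C3, in a lactone ring fused to a benzene ring. The carbon beside C3 carries an ether chain that ends in a cyclopentane ring.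

The drawing leaves some things open. Do the partners begin as separate molecules? The two molecules lie together as a single complex at the start. Is C3 already held by the metal? The aryl halide is not yet bound to Cu4 at the start, and its approach is part of the climb. Which spin state applies? The complex was computed as a singlet at all three points.

Now the shape, starting with the bond that goes. C3-Br2 is 1.89 Å at the outset, 2.32 Å at the top and 2.92 Å at the finish. Next come the new bonds on the metal. Cu4-C3 is 2.02 Å at the top and 1.90 Å at the finish. Cu4-Br2 passes from 2.36 Å at the top to 2.32 Å at the finish. Then the angles around Cu4. The angle C3-Cu4-Br2 is 63° at the top and 87° at the finish. At the top the angle N1-Cu4-C3 is 92°, at the finish 85°. The lactam stays in the picture too. Cu4-N1 moves from 1.98 Å at the top to 1.89 Å at the finish.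

Last setup notes before the energies. OrbMol v2 was fitted to ωB97M-V/def2-TZVPD; a small network taught at that level on similar steps corrected the electronic energies. The electronic energies hold no zero-point energy. Values are gas-phase electronic energy, measured from the starting form, except where stated. The climb tops out at a saddle point 36.9 kcal/mol above the start in electronic energy. The start is one located arrangement of the partners, in one conformer, which need not be the lowest. Counted from the start, the final form is 27.4 kcal/mol higher in electronic energy. The finish form then faces an activation barrier of 9.5 kcal/mol in electronic energy for the way back. Thermal terms come from the uncorrected potential. With those terms in, the step carries a barrier of 33.3 kcal/mol in free energy (298 K, one atmosphere, low modes treated after Grimme). In free energy at 298 K the end lies at 25.4 kcal/mol against the start.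

At the end of this step one nitrogen of the chelating ligand is held only loosely by copper.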